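`CC(C)(C)O[CH2:8]/[CH:7]=[CH:10]\[CH:1]=[CH:2]/[CH:5]=[CH2:4]>>CC(C)(C)O/[CH:8]=[CH:7]/[CH:10]=[CH:1]\[CH:2]=[CH:5]/[CH3:4]` is the tert-butoxy member, `NC(=O)[CH2:8]/[CH:7]=[CH:10]\[CH:1]=[CH:2]/[CH:5]=[CH2:4]>>NC(=O)/[CH:8]=[CH:7]/[CH:10]=[CH:1]\[CH:2]=[CH:5]/[CH3:4]` the carbamoyl member.

The pair shown is made of two reactions of a single class: from left to right as drawn, a [1,7]-sigmatropic hydrogen shift each time.

The one change between the two structures sits on C8: the tert-butoxy member has a tert-butoxy group there, bonded through its oxygen, and the carbamoyl member has a carbamoyl group, bonded through its carbon. Everything else in these notes goes for both members. Left-hand side: C8 is a saturated carbon holding H8, the group and C7, and it begins an open chain of seven carbons, running C8, C7, C10, C1, C2, C5, C4, with a methylene end at C4. Double bonds stand at C7-C10, C1-C2 and C5-C4. Right-hand side: the same chain, now with a methyl end at C4. The right-hand side has H8-C4, which the left-hand side lacks, and H8-C8 is gone. C8-C7, C10-C1 and C2-C5 are double bonds on the right-hand side, and C7-C10, C1-C2 and C5-C4 are single bonds there. The changed group stands directly on C8 on both sides, so it sits on an atom whose bonds change: on the left it shares that carbon with H8, and on the right it is attached to the double-bonded end of the chain.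

Lower means further towards the negative; at 1.0 kcal/mol or less apart, two reaction energies are too close to call; the four numbers rest on the structures optimised at B3LYP-D3(BJ)/def2-SVP; for both members the reaction energy is taken between the reactant and the product, each at its lowest located minimum, right-hand side less left-hand side; the reaction energies compared are electronic ones, for the gas phase.

At B3LYP/def2-SVP, -11.1 kcal/mol is computed as the reaction energy of the tert-butoxy member, -6.4 kcal/mol as that of the carbamoyl member; the two differ by 4.7 kcal/mol, with the tert-butoxy member the lower.

For the reaction energy at B3LYP-D3(BJ)/def2-SVP the calculation returns -9.4 kcal/mol for the tert-butoxy member and -5.1 kcal/mol for the carbamoyl member: a difference of 4.3 kcal/mol, and the tert-butoxy member lies lower.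

The carbamoyl member's reaction energy less the tert-butoxy member's equals the energy of an exchange on paper, in which the carbamoyl member's reaction runs forwards and the tert-butoxy member's backwards.

Between B3LYP/def2-SVP and B3LYP-D3(BJ)/def2-SVP the shifts in reaction energy are +1.7 kcal/mol for the tert-butoxy member, +1.3 kcal/mol for the carbamoyl member; with its sign, the difference is +4.7 kcal/mol before and +4.3 kcal/mol after the change, 0.4 kcal/mol apart.

The count for this class covers 164 pairs built from 66 reactions: 0.3 kcal/mol is the median size of a difference's change, 1.1 kcal/mol that of a reaction energy's shift; in eight pairs out of ten the change is 0.7 kcal/mol or less; a lower member is named at B3LYP/def2-SVP in 92 pairs; at B3LYP-D3(BJ)/def2-SVP that member stays lower in 82, gives way in none, and the call is too close in 10; that count includes this pair.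

In the case of one more pair from this class, take the difference as it stands at B3LYP/def2-SVP and use that value at B3LYP-D3(BJ)/def2-SVP: eight pairs out of ten stay within 0.7 kcal/mol; the lower member stays the lower in 82 of 92 pairs that can be ranked; the 0.3 kcal/mol of a difference compares with 1.1 kcal/mol for a reaction energy on its own: at least double; the accuracy of either level is not what these counts test.

For this pair the rule is off by 0.4 kcal/mol, a miss within the 0.7 kcal/mol that covers eight pairs in ten; at B3LYP/def2-SVP as at B3LYP-D3(BJ)/def2-SVP, the lower reaction energy belongs to the tert-butoxy member.

How often such an estimate holds was counted on some computed cases of the class; for further cases it may hold less often.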